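`C[N+:4]([BH-:5](c1ccco1)c1ccco1)=[CH2:6]`

H5-C6 has to be made and B5-H5 has to be broken in the reaction `C[N+:4]([BH-:5](c1ccco1)c1ccco1)=[CH2:6]>>C[N:4]([B:5](c1ccco1)c1ccco1)[CH3:6]`. The step drawn here, read from left to right, is a hydride shift from boron to carbon in the Lewis adduct of a borane and an imine. The step starts from the Lewis adduct of the borane and the imine, and the B-N bond stays; the saddle point and the path are computed here for that adduct alone, in the gas phase.

By bond order is meant the Wiberg bond order in the IAO basis, by charge the IAO charge. Read from the left-hand structure, B5 carries H5, two furan rings and N4, four neighbours in all, and it bears a formal negative charge. N4 carries B5, a methyl group and C6, and it bears a formal positive charge. C6 is a methylene end, double-bonded to N4. Each furan is a five-membered ring with one oxygen atom, and each is joined to boron through the ring carbon next to that oxygen.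

In the right-hand structure the formal charges are gone. The former H5 stands on C6, so N4 carries two methyl groups. C6-N4 drops to a single bond. B5 has three neighbours left: the two furan rings and N4. B5-N4 is drawn as a single bond on both sides, and the furan rings are drawn alike on both sides. Only one molecule is drawn on each side, with the same atoms in both, so nothing enters and nothing leaves.

H5 has to travel from B5 to C6. Following it takes energies, and here the level is B3LYP-D3(BJ)/def2-SVP in the gas phase, energies are told in electronic energy and a barrier is measured from the minimum at the reactant end of the path, save where something else is named. Where on the path does the transition state lie? The transition state comes at 25% of the stretch of the path in which the bonds change. The atoms to watch are H5, B5 and C6: at 25% of the stretch of the path in which the bonds change, the electronic energy at B3LYP-D3(BJ)/def2-SVP in the gas phase is 30.4 kcal/mol above the minimum at the reactant end of the path, with H5-C6 at 1.89 Å (bond order 0.12), B5-H5 at 1.27 Å (0.74).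

How high is the barrier that H5 has to pass? The climb comes out as a 30.4 kcal/mol barrier in electronic energy above the minimum at the reactant end of the path at B3LYP-D3(BJ)/def2-SVP in the gas phase. Beside it stands a 29.9 kcal/mol barrier in electronic energy above the minimum at the reactant end of the path at ωB97M-V/def2-TZVP//B3LYP-D3(BJ)/def2-SVP in the gas phase.

How far have the two drawn bonds changed at the transition state? The two forming and breaking bonds have made 16% of their change in bond order at the transition state, on average: by that measure (under 40% early, over 60% late) it is early; where it lies on the way, in per cent of the stretch, is another measure. Along the path the bonds change in one stage.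

Then the bonds to read are H5-C6 and B5-H5: at 77% of the stretch of the path in which the bonds change, the electronic energy at B3LYP-D3(BJ)/def2-SVP in the gas phase is 10.9 kcal/mol above the minimum at the reactant end of the path, with H5-C6 at 1.15 Å (bond order 0.76), B5-H5 at 1.69 Å (0.14). At 77% of that stretch the path is not yet at its end: the energy there lies 44.7 kcal/mol above the minimum at the product end of the path. The calculation gives a reaction energy that comes to -33.8 kcal/mol in electronic energy between the minima at the two ends of the path at B3LYP-D3(BJ)/def2-SVP in the gas phase.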